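In the reaction as drawn, `C1CC1[N+:6](=[CH2:7])[O-:5].CO[C:4]#[CH:8]>>CO[C:4]1=[CH:8][O:5][N:6](C2CC2)[CH2:7]1`, a cyclopropyl group sits on N6 and a methoxy group on C4, while C7 and C8 bear hydrogen alone. As drawn, from left to right, this step is a 1,3-dipolar cycloaddition of a nitrone to an alkyne. The nitrone `[CH2:7]=[N+:6]([O-:5])C1CC1` holds its reacting atoms in a chain of three. C7, a methylene end, is double-bonded to N6, and N6 is single-bonded to O5. As drawn, N6 bears a formal positive charge and O5 a formal negative charge. The cyclopropyl group is attached through one of its ring carbons to N6, the middle atom of the chain. In the alkyne `[CH:8]#[C:4]OC`, a triple bond joins C4 and C8. C4 bears the oxygen of the methoxy group, and C8 bears one hydrogen. The bonds to the cyclopropyl and methoxy groups stand unchanged on both sides of the drawn reaction.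

Two bonds form. C7-C4 joins the methylene end of the nitrone to the alkyne carbon that bears the methoxy group, and O5-C8 joins the oxygen of the nitrone to the alkyne carbon that bears hydrogen. C7-N6 drops to a single bond, and C4-C8 drops from a triple to a double bond. At the saddle point the reacting atoms form a ring of five atoms. In the product `CO[C:4]1=[CH:8][O:5][N:6](C2CC2)[CH2:7]1`, these two new bonds close a ring in which N6 and O5 carry no formal charge. Its one double bond lies between C4, with the methoxy group, and C8, which now bears O5 and its hydrogen.

Barriers from the separated molecules, in electronic energy, in the gas phase, on geometries optimised at B3LYP-D3(BJ)/def2-SVP. This step's barrier is 15.6 kcal/mol at M06-2X/def2-TZVP and 14.2 kcal/mol at ωB97M-V/def2-TZVP: it moves by -1.4 kcal/mol. Its class, 194 steps computed alike, has a median of -1.2 kcal/mol for that change, with eight of ten from -1.9 kcal/mol to -0.8 kcal/mol: this step lies inside that span. For a next step of this class computed alike: add the class's median to the barrier at M06-2X/def2-TZVP and allow for 0.7 kcal/mol: so near the sum came to the barrier at ωB97M-V/def2-TZVP in eight of ten or more of these steps. For this step too the sum came within the allowance: 14.4 kcal/mol, 0.2 kcal/mol from its barrier at ωB97M-V/def2-TZVP.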